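What could the forecaster see, and what not? It saw the structures and was told which bonds change. It saw no energy, no length and no charge of the calculation. The drawing is this: `C/[N:6]=[CH:1]/[CH:4]=[C:9](/C(F)F)[O:7][SiH:5](C)C>>C[N:6](/[CH:1]=[CH:4]\[C:9](C(F)F)=[O:7])[SiH:5](C)C`.

The step drawn here, read from left to right, is a 1,5-shift of a silyl group from oxygen to nitrogen.

On the left, Si5 sits on O7 and carries a hydrogen and two methyl groups. N6 carries a methyl group and is doubly bonded to C1. The chain of C1, C4 and C9 links N6 to O7, and C9 bears the difluoromethyl group. On the right, Si5 sits on N6 and O7 is doubly bonded to C9. N6-Si5 forms and O7-Si5 breaks. In the drawing, C1-C4 rises to a double bond and C9-O7 rises to a double bond, while N6-C1 drops to a single bond and C4-C9 drops to a single bond.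

The forecaster pictured silicon expanding its coordination, with O7 and N6 in the two apical positions. It expected the barrier to stay under that of a comparable carbon migration. The forecaster reasoned that the strong oxygen-silicon bond and a nitrogen of moderate donor power would keep the barrier from vanishing. The difluoromethyl group should ease the departure of silicon from O7, and the methyl group on N6 should help the new bond form. The forecaster expected both partial bonds to be long at the transition state. It reasoned that the two end structures would be similarly stabilized conjugated systems. It concluded that the transition state would be central.

Does a saddle point exist between the two structures at all? The optimised structure has a single imaginary frequency of 102i cm-1. Which bond carries that motion? Of the stretching of the two forming and breaking bonds in the imaginary mode, N6-Si5 makes up 65%.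

Where does silicon stand along the way? We begin with O7-Si5 at 1.71 Å at the reactant end of the path. Next comes O7-Si5 at 1.86 Å at the transition state; the forecast of 1.98 Å for O7-Si5 is 0.12 Å longer than the calculated value and counts as a hit. For the bond to nitrogen, the structure has N6-Si5 at 2.06 Å, and the forecast of 2.12 Å for N6-Si5 is 0.06 Å longer than the calculated value and counts as a hit. Further on stands N6-Si5 at 1.85 Å at the product end of the path.

Lengths need a yardstick, and so do the electrons. The charges are IAO charges and the bond orders are of Wiberg's kind, in the IAO basis, at B3LYP-D3(BJ)/def2-SVP. What has happened to the charges? Oxygen shows -0.55 e on O7 at the reactant end of the path beside -0.49 e on O7 at the transition state. Silicon shows 1.16 e on Si5 at the reactant end of the path beside 1.09 e on Si5 at the transition state.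

How far has each bond come? The saddle point carries a bond order of 0.47 for N6-Si5 and a bond order of 0.49 for O7-Si5. Along the chain there are a bond order of 1.25 for C1-C4 and a bond order of 1.63 for N6-C1, then a bond order of 1.30 for C9-O7 and a bond order of 1.49 for C4-C9. N6-Si5 has made 63% of its change in bond order, and O7-Si5 has made 36% of its change in bond order. The two forming and breaking bonds have made 50% of their change in bond order on average. The blind forecast that the transition state would be central holds: the transition state is central.

That leaves the energies, and a number means nothing until its terms are named. Energies are given in free energy (low modes after Grimme, 1 atm) at ωB97M-V/def2-TZVP//B3LYP-D3(BJ)/def2-SVP in the gas phase, unless something else is named, and a barrier is counted from the reactant at its lowest located minimum. What separates the two sides? The step carries a 2.3 kcal/mol reaction energy in free energy (low modes after Grimme, 1 atm) between the separate, relaxed molecules of the two sides at ωB97M-V/def2-TZVP//B3LYP-D3(BJ)/def2-SVP in the gas phase. And how high is the pass between them? On the geometries optimised at B3LYP-D3(BJ)/def2-SVP, the saddle point's and those of the minima on both sides, the barrier in free energy (low modes after Grimme, 1 atm) above the reactant at its lowest located minimum in the gas phase comes to 6.1 kcal/mol at B3LYP-D3(BJ)/def2-SVP, 8.0 kcal/mol at B3LYP/6-31G(d), 6.9 kcal/mol at M06-2X/6-31G(d), 7.9 kcal/mol at M06-2X/def2-TZVP and 6.6 kcal/mol at ωB97M-V/def2-TZVP. The blind forecast of 22.0 kcal/mol for the barrier in free energy (low modes after Grimme, 1 atm) above the reactant at its lowest located minimum at ωB97M-V/def2-TZVP//B3LYP-D3(BJ)/def2-SVP in the gas phase lies 15.4 kcal/mol over the calculated value.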